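What exactly changes, atom by atom, when these two molecules join?

Start from the groups at the reacting atoms in the reaction as drawn: `[CH2:9]=[S+:8][O-:3].CC(=O)[C:5]#[CH:1]>>CC(=O)[C:5]1=[CH:1][CH2:9][S:8][O:3]1`. As drawn, from left to right, this step is a 1,3-dipolar cycloaddition of a sulfine (a thiocarbonyl oxide) to an alkyne. In the sulfine `[CH2:9]=[S+:8][O-:3]`, C9 is a methylene end with two hydrogens, doubly bonded to S8, which bears the formal positive charge and carries O3 with the formal negative charge. In the alkyne `[CH:1]#[C:5]C(C)=O`, C1 is the terminal carbon with its one hydrogen, and C5 bears an acetyl group, whose carbonyl carbon is attached directly to it. The product `CC(=O)[C:5]1=[CH:1][CH2:9][S:8][O:3]1` is a neutral ring of five atoms: C5, C1, C9, S8 and O3. The bond C9-C1 forms, joining the methylene end to the terminal alkyne carbon, and the bond O3-C5 forms, joining the oxygen to the carbon with the acetyl group. C9-S8 drops to a single bond. C1-C5, a triple bond in the alkyne, is a double bond in the ring. No bond breaks as drawn.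

Electronic energies in the gas phase are used throughout; each reaction energy is taken between the separate, relaxed molecules of the two sides; both levels are run on one set of geometries, from B3LYP-D3(BJ)/def2-SVP. For this step the calculation gives a reaction energy of -70.3 kcal/mol at B3LYP-D3(BJ)/def2-SVP and of -50.6 kcal/mol at B3LYP-D3(BJ)/def2-TZVP: the reaction energy shifts by +19.7 kcal/mol. In this class, with 679 steps counted, the median shift is +19.0 kcal/mol and eight of ten fall between +17.7 kcal/mol and +20.7 kcal/mol; among those counted, this step lies inside that span. On a further step of the class, the estimate of the reaction energy at B3LYP-D3(BJ)/def2-TZVP is the value at B3LYP-D3(BJ)/def2-SVP plus 19.0 kcal/mol, give or take 1.7 kcal/mol (how far that span reaches from its median); it is the shift's spread that the margin measures: how near either level comes to the true value is another matter. This step by the rule: -70.3 kcal/mol plus 19.0 kcal/mol comes to -51.3 kcal/mol; the value computed at B3LYP-D3(BJ)/def2-TZVP is -50.6 kcal/mol, 0.7 kcal/mol away, inside the margin.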